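Student: How high is the barrier of this rearrangement, and from where is it counted?

Tutor: Begin with the drawing of `CN(C)/[CH:4]=[CH:5]/[CH2:9][CH2:1]/[CH:2]=[CH:3]/C`. C4 bears the dimethylamino group and is doubly bonded to C5. C3 bears a methyl group and is doubly bonded to C2. The two methylene carbons C9 and C1 link the two alkenes. On the way to `CN(C)[C@@H:4]([C@@H:3](C)[CH:2]=[CH2:1])[CH:5]=[CH2:9]`, C3-C4 forms and C1-C9 breaks. C2-C1 rises to a double bond and so does C9-C5, while C3-C2 drops to a single bond and so does C5-C4. The reacting atoms form a ring of six atoms at the transition state, and its shape is a boat.

What would one expect from that alone? The forecaster reasoned that a boat should cost extra against a chair path of the same molecule. It thought that the nitrogen lone pair would ease the shift compared with an unsubstituted diene, and that the methyl group on C3 would matter little. For the energy balance, the forecaster argued that the amine would give up its conjugation with the alkene. It reasoned that both alkenes would end up less substituted, so the product should lie above the reactant.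

Now a convention is needed: unless something else is named, an energy here is an electronic energy at ωB97M-V/def2-TZVP on geometries from B3LYP-D3(BJ)/def2-SVP in the gas phase, and a barrier is counted from the reactant at its lowest located minimum. For this saddle point the calculation finds a 50.7 kcal/mol barrier in electronic energy above the reactant at its lowest located minimum at ωB97M-V/def2-TZVP//B3LYP-D3(BJ)/def2-SVP in the gas phase. On the height of the climb, the blind forecast of 35.0 kcal/mol for the barrier in electronic energy above the reactant at its lowest located minimum at ωB97M-V/def2-TZVP//B3LYP-D3(BJ)/def2-SVP in the gas phase lies 15.7 kcal/mol under the calculated value. The same saddle point also has a 50.7 kcal/mol barrier in electronic energy above the minimum at the reactant end of the path at ωB97M-V/def2-TZVP//B3LYP-D3(BJ)/def2-SVP in the gas phase.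

Across the step as a whole there is a reaction energy in electronic energy between the separate, relaxed molecules of the two sides at ωB97M-V/def2-TZVP//B3LYP-D3(BJ)/def2-SVP in the gas phase that comes to 7.7 kcal/mol. The blind forecast of 6.0 kcal/mol for the reaction energy in electronic energy between the separate, relaxed molecules of the two sides at ωB97M-V/def2-TZVP//B3LYP-D3(BJ)/def2-SVP in the gas phase lies 1.7 kcal/mol under the calculated value and counts as a hit.

Next comes the level of theory: keeping the structures of the saddle point and of the minima on both sides as B3LYP-D3(BJ)/def2-SVP gave them, the barrier in electronic energy above the reactant at its lowest located minimum in the gas phase is 42.1 kcal/mol at B3LYP-D3(BJ)/def2-SVP, 43.1 kcal/mol at B3LYP-D3(BJ)/6-31G(d), 41.4 kcal/mol at B3LYP-D3(BJ)/def2-TZVP, 46.0 kcal/mol at PBE0-D3(BJ)/def2-TZVP and 50.7 kcal/mol at ωB97M-V/def2-TZVP. With the basis set changed, set against B3LYP-D3(BJ)/def2-SVP, B3LYP-D3(BJ)/def2-TZVP//B3LYP-D3(BJ)/def2-SVP moves the barrier, counted from the reactant at its lowest located minimum, by 0.7 kcal/mol, which counts as about the same, both in electronic energy in the gas phase. With the functional changed as well, set against B3LYP-D3(BJ)/def2-SVP, PBE0-D3(BJ)/def2-TZVP//B3LYP-D3(BJ)/def2-SVP raises the barrier, counted from the reactant at its lowest located minimum, by 3.9 kcal/mol, both in electronic energy in the gas phase.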